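The reaction `CC(C)/[CH:8]=[S+:2]/[O-:9].CS(=O)(=O)[C:5](C)=[CH2:6]>>CC(C)[C@H:8]1[S:2][O:9][C@:5](C)(S(C)(=O)=O)[CH2:6]1` has two bonds to make, C8-C6 and O9-C5. No bond is lost outright. C8-S2 drops to a single bond, and C6-C5 drops to a single bond. S2-O9 is drawn as a single bond on both sides of the arrow. One partner contains a unit of three atoms, C8, S2 and O9: C8 carries one hydrogen and an isopropyl group, S2 is drawn with a formal positive charge, and O9 with a formal negative charge. The other partner is an alkene with a methylene end, C6, while its other end, C5, carries a methyl group and a methylsulfonyl group. The sulfur of that group keeps both its oxygens and its methyl group on the two sides of the arrow, so the group passes through the reaction unchanged. The new bonds fix how the partners meet: the carbon end of the unit, C8, joins the methylene end, C6, and the oxygen end, O9, joins C5, the carbon that bears the two substituents. Walking round the product from C8, the ring runs through S2, O9, C5 and C6 and back to C8, so it has five members, with sulfur and oxygen adjacent. C8 then carries its hydrogen, the isopropyl group, S2 and C6; C5 carries the methyl group, the methylsulfonyl group, O9 and C6. The formal charges on S2 and O9 are gone in the product, which is neutral at every atom as drawn. C8 and C5 are both stereocentres, each drawn with a defined configuration. At the saddle point the reacting atoms form a ring of five atoms, and the shape of the transition state is exo. What remains is the height of that saddle point.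

Energies are electronic, at B3LYP-D3(BJ)/def2-SVP; the barrier is counted from the complex of the two partners; each number in a solvent rests on single points at the gas-phase geometries and is set against the gas phase; 0.5 kcal/mol or less counts as about the same. The calculation gives this ring closure a barrier of 15.4 kcal/mol in the gas phase. With the conductor-like model, acetonitrile lowers the barrier by 0.3 kcal/mol; toluene lowers it by 0.2 kcal/mol: both count as about the same as in the gas phase. With SMD, acetonitrile lowers the barrier by 1.0 kcal/mol; toluene lowers it by 0.6 kcal/mol. The two continuum models part most for acetonitrile: SMD gives a barrier 0.7 kcal/mol lower than the conductor-like model. The charges are IAO charges. The labelled atoms are C8, S2 and O9 of the unit and C5 and C6 of the alkene; at them C8-C6 and O9-C5 form, C8-S2 drops to a single bond, C6-C5 drops to a single bond, and S2-O9 is drawn single on both sides. At the transition state the labelled atoms bear 0.41 e less charge, signs aside, than at the reactant end of the path. In every 100 steps computed alike whose labelled atoms bear over 0.10 e less charge, signs aside, at the transition state, acetonitrile in the conductor-like model lowers the barrier in 31, raises it in 34 and leaves it about the same in 35: this step belongs to the 35 with about the same barrier; in SMD acetonitrile lowers this step's barrier. The def2-SVP basis is too small for the bonds of oxidised sulfur. On the same geometries the more reliable ωB97M-V/def2-TZVP gives this step a gas-phase barrier of 22.5 kcal/mol.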